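Question: in the reaction below, which bonds change between which atoms, and what barrier does the calculation give for the step?

The groups on and next to the reacting atoms can be read from the drawing: `CC(=O)/[CH:7]=[N+:3](/C)[O-:5].FC(F)(F)[N:1]=[CH2:8]>>CC(=O)[C@@H:7]1[N:3](C)[O:5][CH2:8][N:1]1C(F)(F)F`.

As drawn, from left to right, this step is a 1,3-dipolar cycloaddition of a nitrone to an imine.

The nitrone brings the three atoms C7, N3 and O5. C7 carries one hydrogen and an acetyl group, whose carbonyl carbon is bonded directly to C7. N3 carries a methyl group and the formal positive charge, and O5, bonded to N3 alone, carries the formal negative charge. The imine brings the two atoms N1 and C8. N1 carries a trifluoromethyl group, and C8 is a methylene end with two hydrogens. Two new bonds join the molecules: C7-N1 forms between the carbon bearing the acetyl group and the imine nitrogen, and O5-C8 forms between the nitrone oxygen and the methylene end. C7-N3 drops to a single bond, and N1-C8 drops to a single bond. The product is a five-membered ring of C7, N3, O5, C8 and N1 that carries no formal charge, and C7 is drawn in it as a stereocentre.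

Every structure stays as optimised in the gas phase; a solvent model changes the energy alone; as its zero a barrier has the separated molecules; every barrier here is an electronic energy at B3LYP-D3(BJ)/def2-SVP.

The barrier of this step is 4.9 kcal/mol in a conductor-like polarizable continuum model of acetonitrile, 3.5 kcal/mol in the SMD (solvation model based on density) continuum model of acetonitrile, a shift of -1.4 kcal/mol with the change of model.

Taking the 67 counted steps of the class together, this change of model moves the barrier by -1.1 kcal/mol in the median; -1.7 kcal/mol to -0.6 kcal/mol covers eight of ten steps; this step is not one of the counted; it lies within that span.

Should a further step of the class come up, the class's rule gives that step's barrier in the SMD model of acetonitrile as the one in the conductor-like model of acetonitrile less 1.1 kcal/mol, the margin being 0.6 kcal/mol, the span's greatest distance from the median; the margin is on the shift alone, not on how true either model is; with 0.6 kcal/mol of margin on 1.1 kcal/mol, eight cases of ten share the sign of the shift, while its size runs from -1.7 kcal/mol to -0.6 kcal/mol: which way is settled, how far is not.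

On the present step 4.9 kcal/mol less 1.1 kcal/mol comes out at 3.8 kcal/mol; the calculation in the SMD model of acetonitrile gives 3.5 kcal/mol, and that leaves 0.3 kcal/mol, inside the margin; with nothing taken off the gap would be 1.4 kcal/mol.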